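How high is the barrier when this amide turns? We put the drawing on the board: `[cH:7]1[c:2]([C:1]([N:5]([C@@:6]2(c3c(cc(cc3)OC)CCC2)C(=O)NCC=C)[CH2:3]C(C)(C)C)=[O:4])cncc1`. The carbonyl carbon C1 carries the oxygen O4 and the pyridine ring through C2, and the nitrogen N5 carries the neopentyl methylene C3 and the ring carbon C6 of the tetralin, which also bears the allyl amide. The motion is a turn about the carbon-nitrogen bond of a tertiary amide. We read the axis as C1-N5. Before the turn C6 stands on the side of O4, and after the turn C3 does. Both energies and geometries were taken from OrbMol v2, a neural network potential. Ahead of the calculation, a forecaster worked from the drawing, the type of step and a note on the start, with no number in hand.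

The forecaster judged the form before the turn the preferred arrangement, with the crowded C6 beside the small oxygen O4 and the slimmer methylene C3 facing the pyridine ring, and noted that the secondary amide hydrogen could reach back to O4 in a hydrogen-bonded ring, which counted for a lot in the gas phase. After the turn, the forecaster reasoned, C6 was pressed against the pyridine ring, which had to twist further out of the carbonyl plane, and the hydrogen bond to O4 was lost. The neopentyl group beside oxygen gave back only a little relief, although the amide hydrogen might find weak contact with the pyridine ring, so the forecaster placed the end uphill. Aryl amides seemed to the forecaster to have modest barriers, and crowding at nitrogen raised and twisted the ground state, which lowered the barrier. Against that, the forecaster weighed the electron-poor pyridine, which strengthened nitrogen donation slightly, and the hydrogen bond that had to break on leaving the first form, which pushed the barrier up. At the transition state, the forecaster reasoned, nitrogen lone-pair donation was switched off, so the axis stretched towards a single bond, and crowding at nitrogen added a little to this.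

Energies are gas-phase electronic energy, counted from the starting form. The calculation gives a barrier of 14.1 kcal/mol. The path began from one initial conformer. The guess of 16.0 kcal/mol for the barrier came out 1.9 kcal/mol too high. The end lies 1.5 kcal/mol above the start. The forecast of 4.0 kcal/mol for end minus start proved 2.5 kcal/mol too high. We also read a return barrier of 12.6 kcal/mol. C1-N5 is 1.37 Å before the turn, 1.43 Å at the saddle point and 1.38 Å after the turn. On the axis at the transition state the forecaster said 1.45 Å, which is 0.02 Å too long. OrbMol v2 stands in for ωB97M-V with def2-TZVPD. At the transition state the dihedral angle O4-C1-N5-C6 comes to 90°; it is about 10° before the turn and about -170° after the turn. The torsion O4-C1-N5-C3 reads -68° at the transition state, against about -160° before the turn and about 5° after the turn. Before the turn the sum of the three bond angles at N5 is 360°, at the saddle point about 355°, after the turn 360°. C1-C2 turns as well on the way. The departure from flat about C1-C2 moves from about 55° through about 30° at the saddle to about 70°. C1-C2 goes from 1.50 Å before the turn to 1.49 Å at the transition state and to 1.51 Å after the turn. Just one of the two paths over the top was calculated.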